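How far along its path does the saddle point of this step lie, and where does that place the step among others of its class?

At the reactant end of the path, before any bond has started to change, the molecule is the bicycle `C[C@@H]1[C@@H](C=O)[C@@H:3]2[CH:4]=[N:2][C@H:7]1[N:1]=[N:8]2`, and the whole step as drawn is `C[C@@H]1[C@@H](C=O)[C@@H:3]2[CH:4]=[N:2][C@H:7]1[N:1]=[N:8]2>>C[C@@H]1[C@@H](C=O)[CH:3]=[CH:4][N:2]=[CH:7]1.[N:8]#[N:1]`. The step drawn here, read from left to right, is a retro-Diels-Alder loss of dinitrogen from the bicyclic adduct of an azine and an alkene.

In the reactant, C3 and C7 are the two bridgeheads. Three bridges of two atoms each join them: N8 and N1, linked by a double bond; C4 and N2, also linked by a double bond; and two saturated ring carbons, linked by a single bond. Each of the three rings formed by a pair of bridges has six members. C3 is bonded to N8, to C4, to one saturated carbon and to one hydrogen. C7 is bonded to N1, to N2, to the other saturated carbon and to one hydrogen.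

The saturated carbon beside C3 bears an aldehyde group, and the saturated carbon beside C7 bears a methyl group. Each of these two carbons also carries one hydrogen. Neither group stands on C3 or C7 itself. C4 carries one hydrogen, while N1, N2 and N8 carry no group at all.

Two bonds break in this step, C3-N8 and N1-C7, and none forms. Breaking them releases N8 and N1 as `[N:8]#[N:1]`, dinitrogen, where N8-N1 is a triple bond in place of the double bond of the reactant. The other ring atoms remain as a single six-membered ring, `C[C@@H]1[C@@H](C=O)[CH:3]=[CH:4][N:2]=[CH:7]1`, with N2 as its one nitrogen. The double bonds of that ring are not where they were. C3-C4 rises to a double bond. C7-N2 rises to a double bond. N2-C4 drops to a single bond. The chain from C3 through C4 and N2 to C7 now alternates double, single, double. C3, C4 and C7 each keep their one hydrogen. The two saturated carbons stay side by side in the ring, with the aldehyde group still next to C3 and the methyl group still next to C7.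

How far have C3-N8 and N1-C7 come at the saddle point of this path?

A bond's progress is the share made of its change in Wiberg bond order from end to end of the path; the energies, electronic, in the gas phase, at B3LYP-D3(BJ)/def2-SVP, count from the minimum at the reactant end of the path. This step's barrier is 7.4 kcal/mol and its reaction energy -33.8 kcal/mol. At the saddle point C3-N8 measures 1.88 Å (bond order 0.55) and N1-C7 measures 1.76 Å (bond order 0.61). There the two breaking bonds have come 38% of their way on the mean; in its class, 376 steps computed alike, the median is 39% and eight of ten lie between 36% and 42%: this step lies inside that span. Up to a reaction energy of -35.3 kcal/mol, their median, these steps make up the more downhill half, with saddle points at a median of 38%; the other half at 39%: within a point of each other: in this class the two halves do not part; this step is of the less downhill half. Its class beside two others computed alike, in the order of their median reaction energies; each gives that median and the median of how far the bonds have come at the saddle points: this step's class, 376 steps: -35.3 kcal/mol, 39%; a ring closure of an N-acyl nitrile imine to a 1,3,4-oxadiazole, 101 steps: -31.7 kcal/mol, 16%; a Nazarov cyclisation, 147 steps: -5.0 kcal/mol, 41%. Within 3 points of the median of this step's class: there lie eight of ten or more of its steps, and so much a next step of the class has to allow for. At the more reliable ωB97M-V/def2-TZVP the median reaction energy for the ring closure of an N-acyl nitrile imine to a 1,3,4-oxadiazole would be about -41 kcal/mol in place of -31.7 kcal/mol.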